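`F[C:9]([CH:5]=[C:10]=[O:3])=[O:1].C[C:4]#[CH:7]`

I start with what sits where. C9 carries a fluorine and the carbonyl oxygen O1. C5 stands between C9 and C10 and bears one hydrogen. C10 is the central ketene carbon, doubly bonded to O3. On the other molecule, propyne, the methyl group sits on C4 and a hydrogen sits on C7. C4 and C7 share the triple bond.

The reaction as drawn is `F[C:9]([CH:5]=[C:10]=[O:3])=[O:1].C[C:4]#[CH:7]>>C[c:4]1[o:1][c:9](F)[cH:5][c:10](=[O:3])[cH:7]1`.

As drawn, from left to right, this step is a [4+2] cycloaddition of an alpha-oxoketene with an alkyne to a 4H-pyran-4-one.

Two bonds form: O1-C4 and C10-C7. The ring in the drawn product has six atoms.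

What would a forecaster make of this from the structures alone? The forecaster reasoned that C10 would be the most electrophilic site. It thought the terminal carbon C7 would be the nucleophilic end of propyne. It expected O1 to close onto C4. The forecaster judged that the fluorine on C9 would make the ketene carbon more reactive and help the barrier. It expected a concerted transition state with relaxed orbital penalties. The forecaster reasoned that an unactivated alkyne would be a sluggish partner, but that ketenes of this kind should react readily.

For the reaction energy the forecaster reasoned that a ketene double bond and an alkyne pi bond would be traded for two sigma bonds. It expected the loss of the high-energy cumulene and the new cross-conjugated ring to push the step further downhill.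

Now I need energies. The level is ωB97M-V/def2-TZVP//B3LYP-D3(BJ)/def2-SVP in the gas phase and the energies are given in electronic energy, unless something else is named; a barrier is counted from the separated molecules.

I take the climb first. The calculation gives a 19.9 kcal/mol barrier in electronic energy above the separated molecules at ωB97M-V/def2-TZVP//B3LYP-D3(BJ)/def2-SVP in the gas phase.

The blind forecast of 19.0 kcal/mol for the barrier in electronic energy above the separated molecules at ωB97M-V/def2-TZVP//B3LYP-D3(BJ)/def2-SVP in the gas phase was 0.9 kcal/mol too low, which counts as a hit.

I commit to that and change the zero. Counting from the complex, I get a 23.3 kcal/mol barrier in electronic energy above the complex of the two partners at ωB97M-V/def2-TZVP//B3LYP-D3(BJ)/def2-SVP in the gas phase.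

That settles this count. I also want the gap between the two zeros. Counted from the complex of the two partners the barrier in electronic energy at B3LYP-D3(BJ)/def2-SVP in the gas phase is 4.4 kcal/mol higher than counted from the separated molecules. One caution: in a basis of this size each partner borrows the other's basis functions once the two are close, which lowers the complex and the transition state by a few kcal/mol against the separated molecules (basis-set superposition).

Now I keep the geometries and swap the level. On the geometries optimised at B3LYP-D3(BJ)/def2-SVP, the saddle point's and those of the minima on both sides, the barrier in electronic energy above the separated molecules in the gas phase comes to 12.4 kcal/mol at B3LYP-D3(BJ)/def2-SVP, 15.7 kcal/mol at B3LYP/6-31G(d), 15.3 kcal/mol at B3LYP-D3(BJ)/def2-TZVP, 20.4 kcal/mol at M06-2X/def2-TZVP and 19.9 kcal/mol at ωB97M-V/def2-TZVP.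

I take the shifts one at a time. Set against B3LYP-D3(BJ)/def2-SVP, B3LYP/6-31G(d)//B3LYP-D3(BJ)/def2-SVP raises the barrier, counted from the separated molecules, by 3.3 kcal/mol, both in electronic energy in the gas phase. Next, set against B3LYP-D3(BJ)/def2-SVP, B3LYP-D3(BJ)/def2-TZVP//B3LYP-D3(BJ)/def2-SVP raises the barrier, counted from the separated molecules, by 2.9 kcal/mol, both in electronic energy in the gas phase. Then, set against B3LYP-D3(BJ)/def2-SVP, M06-2X/def2-TZVP//B3LYP-D3(BJ)/def2-SVP raises the barrier, counted from the separated molecules, by 8.0 kcal/mol, both in electronic energy in the gas phase.

Where does the step lead?

The path has a -41.1 kcal/mol reaction energy in electronic energy between the minima at the two ends of the path at ωB97M-V/def2-TZVP//B3LYP-D3(BJ)/def2-SVP in the gas phase.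

The same path shows a -45.3 kcal/mol reaction energy in electronic energy between the minima at the two ends of the path at B3LYP-D3(BJ)/def2-SVP in the gas phase.

The two sides show a -44.5 kcal/mol reaction energy in electronic energy between the separate, relaxed molecules of the two sides at ωB97M-V/def2-TZVP//B3LYP-D3(BJ)/def2-SVP in the gas phase.

The blind forecast of -60.0 kcal/mol for the reaction energy in electronic energy between the separate, relaxed molecules of the two sides at ωB97M-V/def2-TZVP//B3LYP-D3(BJ)/def2-SVP in the gas phase was 15.5 kcal/mol too low.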